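Bonds to make and break, read off the labels in this reaction: `COC(=O)[N-:6][N+:1](C)=[CH2:8].CC[C:3]#[C:7]C>>CC[C:3]1=[C:7](C)[N:6](C(=O)OC)[N:1](C)[CH2:8]1`. As drawn, from left to right, this step is a 1,3-dipolar cycloaddition of an azomethine imine to an alkyne.

Two bonds form, C8-C3 and N6-C7. C8-N1 drops to a single bond. C3-C7 is a triple bond in the alkyne and a double bond in the product. No bond breaks outright in this drawing, and every atom of the two reactants ends up in the one product.

The azomethine imine `[CH2:8]=[N+:1](C)[N-:6]C(=O)OC` is an open chain of three atoms, C8, N1 and N6. C8 is a methylene end with two hydrogens, double-bonded to N1. N1 carries the formal plus charge and a methyl group. N6, bonded to N1, carries the formal minus charge and a methoxycarbonyl group, whose carbonyl carbon sits directly on that nitrogen.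

The alkyne `C[C:7]#[C:3]CC` has its triple bond between C3 and C7: C3 bears an ethyl group, C7 a methyl group, and neither carbon has a hydrogen. The two alkyne carbons are different, so the labels matter here: as drawn, C8 joins the ethyl-bearing C3, and N6 joins the methyl-bearing C7.

The product `CC[C:3]1=[C:7](C)[N:6](C(=O)OC)[N:1](C)[CH2:8]1` has a new five-membered ring running N1, N6, C7, C3, C8, with the two nitrogens adjacent, and it carries no formal charge. In that ring C8 is a methylene between N1 and C3, and C7 now bears N6 along with its methyl group.

Electronic energies in the gas phase, barriers from the separated molecules; both levels on geometries from B3LYP-D3(BJ)/def2-SVP. At B3LYP-D3(BJ)/def2-SVP this step's barrier is 3.2 kcal/mol, at B3LYP-D3(BJ)/def2-TZVP 7.7 kcal/mol: a move by +4.5 kcal/mol. That move has a median of +3.3 kcal/mol in its class (53 steps computed alike) and runs from +2.9 kcal/mol to +4.3 kcal/mol in eight of ten: this step lies over the upper end of that span. In eight of ten or more of these steps the class's median, added to the barrier at B3LYP-D3(BJ)/def2-SVP, gave the barrier at B3LYP-D3(BJ)/def2-TZVP to within 1.0 kcal/mol: on a next step of the class computed alike allow for that much. For this step the sum did not come within the allowance: 6.5 kcal/mol, 1.2 kcal/mol from its barrier at B3LYP-D3(BJ)/def2-TZVP; without the median added the miss is 4.5 kcal/mol; this step is itself among the 53 steps counted.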